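Look at what the drawing puts on the reacting carbons: `CC(=O)/[CH:6]=[CH:2]/[CH:4]=[CH:1]/COC[CH:8]=[CH2:3]>>CC(=O)[C@@H:6]1[CH2:3][C@@H:8]2COC[C@@H:1]2[CH:4]=[CH:2]1`. You will see that C6 carries the methyl ketone group and is double-bonded to C2. C4 is double-bonded to C1, and a single bond joins C2 to C4. C1 carries a chain of carbon, oxygen and carbon that runs to C8, and C8 is double-bonded to the terminal carbon C3.

As drawn, from left to right, this step is an intramolecular Diels-Alder reaction.

Which bonds change? C1-C8 forms and C6-C3 forms. C4-C2 rises to a double bond, while C1-C4, C2-C6 and C8-C3 each drop to a single bond. In the drawn product, a six-membered ring is fused to a five-membered ring that holds the oxygen.

What would you expect from these structures alone? The forecaster reasoned that the ketone and the alkyl-bearing alkene would make a mismatched, essentially neutral pair. The forecaster expected the tether to help by bringing the ends together, at some cost in reaching the cis junction. The barrier should then lie above a well-activated intermolecular case and below an untethered neutral one. The forecaster reasoned that the tether would keep C1 and C8 close from the start, so C1-C8 should shorten first. It argued that C6 would give up its conjugation with the carbonyl only as C6-C3 completed, and it expected that bond to trail. The forecaster concluded that both bonds would form within one concerted event, with a single transition state and no intermediate. The forecaster reasoned that two sigma bonds gained for two pi bonds would put the transition state at an intermediate degree of bond formation, a central one.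

Now walk along the path. Here the level is B3LYP-D3(BJ)/def2-SVP in the gas phase, energies are told in electronic energy and a barrier is measured from the minimum at the reactant end of the path, save where something else is named. By bond order is meant the Wiberg bond order in the IAO basis, by charge the IAO charge. Keep your eye on C1-C8 and C6-C3. 3% into the stretch of the path in which the bonds change, the electronic energy at B3LYP-D3(BJ)/def2-SVP in the gas phase stands at 8.2 kcal/mol above the minimum at the reactant end of the path; C1-C8 is 2.66 Å long (bond order 0.06), C6-C3 is 2.70 Å long (0.06).

Where does the transition state lie? The transition state comes at 46% of the stretch of the path in which the bonds change. Look again at C1-C8 and C6-C3: 46% into the stretch of the path in which the bonds change, the electronic energy at B3LYP-D3(BJ)/def2-SVP in the gas phase stands at 17.3 kcal/mol above the minimum at the reactant end of the path; C1-C8 is 2.22 Å long (bond order 0.35), C6-C3 is 2.26 Å long (0.35).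

From the point at 46% of that stretch the energy has 52.1 kcal/mol yet to fall to the minimum at the product end of the path. The calculation gives a reaction energy that comes to -34.8 kcal/mol in electronic energy between the minima at the two ends of the path at B3LYP-D3(BJ)/def2-SVP in the gas phase.

How high is the barrier? The step carries a 21.7 kcal/mol barrier in electronic energy above the minimum at the reactant end of the path at ωB97M-V/def2-TZVP//B3LYP-D3(BJ)/def2-SVP in the gas phase. Beside it stands a 17.3 kcal/mol barrier in electronic energy above the minimum at the reactant end of the path at B3LYP-D3(BJ)/def2-SVP in the gas phase. The blind forecast of 24.0 kcal/mol for the barrier in electronic energy above the minimum at the reactant end of the path at B3LYP-D3(BJ)/def2-SVP in the gas phase lies 6.7 kcal/mol over the calculated value.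

How far have the bonds come at the transition state? The blind forecast that the transition state would be central does not hold: judged by how far the bond changes have come at the transition state, 36% on average (under 40% early, over 60% late), the transition state is early; the per cent of the stretch says where it lies on the way, which is another measure.

Do C1-C8 and C6-C3 change together or one after the other? The blind forecast that C1-C8 would change before C6-C3 along the path does not hold: along the path C1-C8 and C6-C3 change together.

The forecast that the path would run in one stage holds: the path has a single stage.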